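What can be read off the drawing before any number is asked for? The reactant `[H]/N=[C:2](\[C:4](=O)O)[C:8](=O)[N:7](N)N` has an imine carbon, C2, that bears two carbonyl groups. One is the carboxylic acid group at C4. The other is the amide carbonyl C8, whose nitrogen N7 carries two amino groups. The products are `N=[C:2]=[C:8]=O` and `N[N:7](N)[C:4](=O)O`. The carboxyl carbon therefore moves from carbon to nitrogen: N7-C4 forms, C4-C2 breaks and N7-C8 breaks. The reacting atoms C2, C8, N7 and C4 form a ring of four atoms at the transition state.

What would one say from the structures alone? The forecaster reasoned that the four-membered arrangement should make the crossing costly. It reasoned that giving up a carbon-carbon bond and an amide bond to make a cumulene should add to that cost, and that nothing in the acid or the imine would ease it. The forecaster judged the cumulene a high-energy unit, so the transition state was expected to lie late on the path. The forecaster thought that N7 would reach for C4 first, helped by its two amino neighbours. It pictured C4 taking on tetrahedral character, and it expected the bond from C4 to C2 to give way only afterwards. The path should then show two stages, an addition and a fragmentation, across one transition state.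

Each of these points needs its own number. Two conventions have to be fixed beforehand. On energies, the level is B3LYP-D3(BJ)/def2-SVP in the gas phase and the energies are given in electronic energy, unless something else is named; a barrier is counted from the minimum at the reactant end of the path. On the bonds, by bond order is meant the Wiberg bond order in the IAO basis, by charge the IAO charge.

How do the three bonds stand in the middle of the stretch? There the thing to look at is the carboxyl carbon, held between C2 and N7, and beside it the amide bond. In the calculation, 50% into the stretch of the path in which the bonds change, the electronic energy at B3LYP-D3(BJ)/def2-SVP in the gas phase stands at 54.4 kcal/mol above the minimum at the reactant end of the path; N7-C4 is 1.84 Å long (bond order 0.39), C4-C2 is 1.87 Å long (0.61), N7-C8 is 1.54 Å long (0.81).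

Where along the stretch does each bond pass the midpoint of its own change? For the new bond, N7-C4 reaches half of its change at 56% of the stretch of the path in which the bonds change. For the carbon-carbon bond, C4-C2 reaches half of its change at 56% of that stretch. As to the sequence, the blind forecast that N7-C4 would change before C4-C2 along the path does not hold: along the path N7-C4 and C4-C2 change together. The forecast that the path would run in two stages does not hold: the path has a single stage.

Where is the top of the path? According to the computed path, the transition state comes at 63% of the stretch of the path in which the bonds change. On its position, the blind forecast that the transition state would be late does not hold: judged by how far the bond changes have come, the transition state is central.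

What remains to be done beyond the top? The amide bond N7-C8 is the one to watch now, next to the distance from C4 to C2. The computed structures show that 75% into the stretch of the path in which the bonds change, the electronic energy at B3LYP-D3(BJ)/def2-SVP in the gas phase stands at 56.8 kcal/mol above the minimum at the reactant end of the path; N7-C4 is 1.54 Å long (bond order 0.80), C4-C2 is 2.38 Å long (0.10), N7-C8 is 1.76 Å long (0.52).

How high is the crossing itself? The path's own level yields a 61.4 kcal/mol barrier in electronic energy above the minimum at the reactant end of the path at B3LYP-D3(BJ)/def2-SVP in the gas phase. A second level on the same geometries returns a 66.4 kcal/mol barrier in electronic energy above the minimum at the reactant end of the path at ωB97M-V/def2-TZVP//B3LYP-D3(BJ)/def2-SVP in the gas phase. For the height, the blind forecast of 48.0 kcal/mol for the barrier in electronic energy above the minimum at the reactant end of the path at B3LYP-D3(BJ)/def2-SVP in the gas phase was 13.4 kcal/mol too low.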